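`CCC/[C:1](C)=[S+:7]/[O-:6].C[C:3]#[C:9]C(F)F`

How high is the barrier to making C1-C3 and O6-C9 in `CCC/[C:1](C)=[S+:7]/[O-:6].C[C:3]#[C:9]C(F)F>>CCC[C@@:1]1(C)[S:7][O:6][C:9](C(F)F)=[C:3]1C`, and what does that barrier say for a next step of the same class?

As drawn, from left to right, this step is a 1,3-dipolar cycloaddition of a sulfine (a thiocarbonyl oxide) to an alkyne. This sulfine has two forms, and this step starts from the one with the larger group on carbon across from the oxygen; its barrier and reaction energy count from that form alone.

In `CCC/[C:1](C)=[S+:7]/[O-:6]` the carbon C1 carries a methyl group and a propyl group and is double-bonded to S7, which bears the formal positive charge; O6 stands on S7 and bears the formal negative charge. In `C[C:3]#[C:9]C(F)F` a triple bond joins C3, which carries a methyl group, to C9, which carries a difluoromethyl group. C1-C3 forms between the sulfine carbon and the alkyne carbon with the methyl group. O6-C9 forms between the oxygen and the alkyne carbon with the difluoromethyl group. No bond is drawn as broken outright. C1-S7 drops to a single bond, and C3-C9, drawn triple in the alkyne, is drawn double in the product. The product `CCC[C@@:1]1(C)[S:7][O:6][C:9](C(F)F)=[C:3]1C` is an uncharged five-membered ring; C1 is now a stereocentre, and the formal charges on S7 and O6 are gone.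

Both barriers are electronic energies in the gas phase, counted from the complex of the two partners, on geometries from B3LYP-D3(BJ)/def2-SVP. The barrier of this step: 26.3 kcal/mol at B3LYP/def2-SVP; 23.2 kcal/mol at B3LYP-D3(BJ)/def2-SVP; the move, -3.1 kcal/mol. The class's own record, 50 steps computed alike: a median move of -2.9 kcal/mol, eight of ten from -4.0 kcal/mol to -1.4 kcal/mol: this step lies inside that span. Take the barrier at B3LYP/def2-SVP of a next step computed alike and add the median of its class; the barrier at B3LYP-D3(BJ)/def2-SVP should lie within 1.5 kcal/mol of that: the sum lay that near in eight of ten or more of the steps counted. Taken as it is, this step's barrier at B3LYP/def2-SVP misses the one at B3LYP-D3(BJ)/def2-SVP by 3.1 kcal/mol; the class's median added gives a sum of 23.4 kcal/mol, 0.2 kcal/mol away: within the allowance. This step belongs to the 50 steps counted.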